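`CS[C:3]1=[CH:7][C@H:2]2[C:6](=O)[O:5][C@@H:10]1[C:11](C(F)(F)F)=[CH:8]2`

The methylthio group sits on C3 and the trifluoromethyl group on C11, and both of these carbons are bonded to C10, the bridgehead that carries the lactone oxygen O5. The other bridgehead, C2, carries the carbonyl carbon C6 and is bonded to C7 and C8. The two double bonds of the ring are C3-C7 and C8-C11. As drawn, the whole change is `CS[C:3]1=[CH:7][C@H:2]2[C:6](=O)[O:5][C@@H:10]1[C:11](C(F)(F)F)=[CH:8]2>>O=[C:6]=[O:5].CS[c:3]1[cH:10][c:11](C(F)(F)F)[cH:8][cH:2][cH:7]1`.

As drawn, from left to right, this step is a retro-Diels-Alder loss of carbon dioxide from the bicyclic adduct of a 2-pyrone and an alkyne.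

Two bonds break, C2-C6 and C10-O5. C6 and O5 leave with the carbonyl oxygen as carbon dioxide, and the six carbons C2, C3, C7, C8, C10 and C11 remain as a benzene ring. Each of the two bridgeheads ends up as a ring carbon with one hydrogen.

A chemist wants two answers from this drawing: how high the climb to the saddle point is, and how much energy comes out at the end. The forecaster reasoned that the methylthio group and the trifluoromethyl group would largely cancel each other. It assumed that the gain from the new ring would start before the two bonds were gone, and it reasoned that this would ease the climb. The forecaster also expected a strongly exothermic reaction, because the new ring and carbon dioxide should lie below the bicyclic lactone.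

For the energies that follow, barriers are counted from the minimum at the reactant end of the path; unless something else is named they are given in electronic energy, in the gas phase, at ωB97M-V/def2-TZVP//B3LYP-D3(BJ)/def2-SVP. The bare electronic energy is the place to start. The calculation arrives at a 20.5 kcal/mol barrier in electronic energy above the minimum at the reactant end of the path at ωB97M-V/def2-TZVP//B3LYP-D3(BJ)/def2-SVP in the gas phase. On the height of this climb, the blind forecast of 26.0 kcal/mol for the barrier in electronic energy above the minimum at the reactant end of the path at ωB97M-V/def2-TZVP//B3LYP-D3(BJ)/def2-SVP in the gas phase was 5.5 kcal/mol too high.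

One saddle point can carry several numbers, and the next ones come one kind of energy at a time. Zero-point energy is the vibrational energy that a molecule keeps even at absolute zero. With that term included, the saddle point stands at an 18.6 kcal/mol barrier in electronic energy with zero-point energy above the minimum at the reactant end of the path at ωB97M-V/def2-TZVP//B3LYP-D3(BJ)/def2-SVP in the gas phase. Enthalpy brings an 18.8 kcal/mol barrier in enthalpy above the minimum at the reactant end of the path at ωB97M-V/def2-TZVP//B3LYP-D3(BJ)/def2-SVP in the gas phase. The free energy comes out as an 18.4 kcal/mol barrier in free energy (harmonic, 1 atm) above the minimum at the reactant end of the path at ωB97M-V/def2-TZVP//B3LYP-D3(BJ)/def2-SVP in the gas phase. Treating the low modes differently gives an 18.4 kcal/mol barrier in free energy (low modes after Grimme, 1 atm) above the minimum at the reactant end of the path at ωB97M-V/def2-TZVP//B3LYP-D3(BJ)/def2-SVP in the gas phase. Changing the standard state gives an 18.4 kcal/mol barrier in free energy (harmonic, 1 M) above the minimum at the reactant end of the path at ωB97M-V/def2-TZVP//B3LYP-D3(BJ)/def2-SVP in the gas phase, and making both changes gives an 18.4 kcal/mol barrier in free energy (low modes after Grimme, 1 M) above the minimum at the reactant end of the path at ωB97M-V/def2-TZVP//B3LYP-D3(BJ)/def2-SVP in the gas phase. The same comparison can also be made at the level of the geometries, where going from electronic energy to free energy (harmonic, 1 atm) at B3LYP-D3(BJ)/def2-SVP in the gas phase lowers the barrier, counted from the minimum at the reactant end of the path, by 2.1 kcal/mol.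

Now the method, with the structures left alone. With the saddle point and the minima on both sides kept as optimised at B3LYP-D3(BJ)/def2-SVP, the barrier in electronic energy above the minimum at the reactant end of the path in the gas phase comes to 16.6 kcal/mol at B3LYP-D3(BJ)/def2-SVP, 15.8 kcal/mol at B3LYP-D3(BJ)/6-31G(d), 18.4 kcal/mol at PBE0-D3(BJ)/def2-TZVP and 20.5 kcal/mol at ωB97M-V/def2-TZVP. Taking one alternative at a time, set against B3LYP-D3(BJ)/def2-SVP, B3LYP-D3(BJ)/6-31G(d)//B3LYP-D3(BJ)/def2-SVP moves the barrier, counted from the minimum at the reactant end of the path, by 0.8 kcal/mol, which counts as about the same, both in electronic energy in the gas phase. For the second alternative, set against B3LYP-D3(BJ)/def2-SVP, PBE0-D3(BJ)/def2-TZVP//B3LYP-D3(BJ)/def2-SVP raises the barrier, counted from the minimum at the reactant end of the path, by 1.8 kcal/mol, both in electronic energy in the gas phase.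

That leaves the far end of the path, the benzene ring and carbon dioxide. The geometry's own method finds a reaction energy of -53.8 kcal/mol in electronic energy between the minima at the two ends of the path at B3LYP-D3(BJ)/def2-SVP in the gas phase. The step delivers a reaction energy of -48.3 kcal/mol in electronic energy between the minima at the two ends of the path at ωB97M-V/def2-TZVP//B3LYP-D3(BJ)/def2-SVP in the gas phase. The blind forecast of -38.0 kcal/mol for the reaction energy in electronic energy between the minima at the two ends of the path at ωB97M-V/def2-TZVP//B3LYP-D3(BJ)/def2-SVP in the gas phase was 10.3 kcal/mol too high.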